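`[N-:8]=[N+:5]=[O:9].CS(=O)(=O)/[CH:3]=[CH:2]/C`

On the alkene of the drawing, a methylsulfonyl group sits on C3 and a methyl group on C2, and the two stand trans across the double bond: `CS(=O)(=O)/[CH:3]=[CH:2]/C`. The partner is `[N-:8]=[N+:5]=[O:9]`, a chain of three atoms with N8 at one end, O9 at the other and N5 in the middle. The whole step reads `[N-:8]=[N+:5]=[O:9].CS(=O)(=O)/[CH:3]=[CH:2]/C>>CS(=O)(=O)[C@H:3]1[N:8]=[N:5][O:9][C@@H:2]1C`. As drawn, from left to right, this step is a 1,3-dipolar cycloaddition of nitrous oxide to an alkene.

In the chain, N8 carries a formal negative charge and N5 a formal positive charge, while O9 carries none. On the alkene, C2 and C3 each bear one hydrogen, and the sulfur on C3 carries two oxygens and its own methyl group. The product, `CS(=O)(=O)[C@H:3]1[N:8]=[N:5][O:9][C@@H:2]1C`, is a neutral molecule built on a five-membered ring of C3, N8, N5, O9 and C2, with no formal charges left on the nitrogens. Two bonds are new on the product side. O9-C2 forms at the carbon with the methyl group, and N8-C3 forms at the carbon with the methylsulfonyl group. C2-C3 drops to a single bond, and O9-N5 drops to a single bond. In the product as drawn, C2 and C3 are both stereocentres, each bearing one hydrogen.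

One set of geometries, optimised at B3LYP-D3(BJ)/def2-SVP, serves both levels; electronic energies in the gas phase are used throughout; reaction energies are differences between the separate, relaxed molecules of the two sides. For this step the calculation gives a reaction energy of -8.4 kcal/mol at B3LYP-D3(BJ)/def2-SVP and of -10.8 kcal/mol at ωB97M-V/def2-TZVP, a shift of -2.4 kcal/mol. Among the 284 steps counted for this class, the median shift is -4.8 kcal/mol and eight of ten fall between -6.0 kcal/mol and -3.9 kcal/mol; among those counted, this step lies over that span. With a further step of this class in hand, its reaction energy at B3LYP-D3(BJ)/def2-SVP less 4.8 kcal/mol stands for the one at ωB97M-V/def2-TZVP, with a margin of 1.2 kcal/mol (how far that span reaches from its median); it is the shift's spread that the margin measures: how near either level comes to the true value is another matter. For this step the rule yields -8.4 kcal/mol less 4.8 kcal/mol, that is -13.2 kcal/mol; the calculation at ωB97M-V/def2-TZVP has -10.8 kcal/mol; the two values lie 2.4 kcal/mol apart, outside the margin; without the median shift the gap is the same, 2.4 kcal/mol.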